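We put the reaction on the board as drawn: `C/[CH:6]=[CH:5]/[CH2:2][O:1]/[CH:7]=[CH:4]/C#N>>C[C@@H:6]([CH:5]=[CH2:2])[C@@H:4](C#N)[CH:7]=[O:1]`. Between the ether oxygen, the cyano-bearing carbon and the methylene carbon of the crotyl group, whose charge changes most on the way to the transition state?

The reactant `C/[CH:6]=[CH:5]/[CH2:2][O:1]/[CH:7]=[CH:4]/C#N` is an allyl vinyl ether, with a methyl group on the allyl end and a cyano group on the vinyl end. The product `C[C@@H:6]([CH:5]=[CH2:2])[C@@H:4](C#N)[CH:7]=[O:1]` is an aldehyde with a terminal vinyl group. One bond forms, C4-C6, and one bond breaks, O1-C2, through a chair ring of six reacting atoms.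

The IAO charges on the labelled atoms, at B3LYP-D3(BJ)/def2-SVP, in e, each at the reactant end of the path, at the transition state and at the product end: C4 -0.26, -0.25, -0.18; C7 0.12, 0.18, 0.28; O1 -0.30, -0.42, -0.34; C2 -0.04, -0.13, -0.28; C5 -0.17, -0.17, -0.13; C6 -0.10, -0.02, -0.08.

O1 is the ether oxygen of the reactant, bridging the allylic methylene and the vinyl carbon, and it is the aldehyde oxygen of the product; in the calculation, on the way to the transition state O1 has become more negative by 0.12 e: the largest such shift among the labelled atoms.

Bond by bond, the Wiberg order (IAO basis, at B3LYP-D3(BJ)/def2-SVP) at the reactant end of the path, the transition state, the product end: C4-C6 0.00, 0.25, 0.94; O1-C2 0.91, 0.32, 0.00; C7-O1 1.13, 1.49, 1.96; C2-C5 1.03, 1.46, 1.97; C4-C7 1.71, 1.39, 0.94; C5-C6 1.91, 1.48, 1.01.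

O1-C2 is the link from the ether oxygen to the allylic methylene, and C4-C6 joins the cyano-bearing carbon to the methyl-bearing carbon; we read that of the bonds that form or break, O1-C2, which breaks, has come furthest at the transition state, 65% of its change in bond order, and C4-C6, which forms, least, 27%.

The synchronicity at the transition state is 0.59: it is counted only over the bonds that form or break (C4-C6 and O1-C2), not over those that only change their order, and 1 would mean that all of them have gone through the same share of their change in bond order.

The Wiberg orders of an atom's own changing bonds, summed at the reactant end of the path, then at the transition state, then at the product end: O1 (O1-C2 and C7-O1): 2.04, 1.81, 1.96, with its lowest value at the transition state.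

For this passage through the chair ring around O1, the computed climb is a barrier in electronic energy above the reactant at its lowest located minimum at ωB97M-V/def2-TZVP//B3LYP-D3(BJ)/def2-SVP in the gas phase that comes to 31.2 kcal/mol.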